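What happens when this diazo compound meets this sulfonyl cyanide, and what barrier does the step have?

Let us start with what the drawing gives us, the labelled reaction: `CC(=O)[CH:1]=[N+:6]=[N-:9].O=S(=O)(c1ccc(Cl)cc1)[C:4]#[N:7]>>CC(=O)[C@@H:1]1[N:6]=[N:9][N:7]=[C:4]1S(=O)(=O)c1ccc(Cl)cc1`.

The step drawn here, read from left to right, is a 1,3-dipolar cycloaddition of a diazo compound to a nitrile.

The diazo compound carries an acetyl group on C1, and C1 also bears one hydrogen. C1 is joined by a double bond to N6, and N6 by a double bond to the terminal nitrogen N9. As drawn, N6 has a formal plus charge and N9 a formal minus charge. The chain C1, N6, N9 therefore has two ends, a carbon and a nitrogen, and these are the atoms that take up new partners.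

The other molecule is a nitrile whose carbon, C4, bears a sulfonyl group. C4 is joined by a triple bond to N7 and by a single bond to sulfur. That sulfur holds two oxygens by double bonds and a phenyl ring, and the ring carries a chlorine on the carbon opposite the sulfur. The acetyl group, the sulfonyl group and the ring have no bond that changes in this step.

Now the bonds. Two new bonds form: C1-C4 joins the two carbons, and N9-N7 joins the two nitrogen ends. C1-N6 drops to a single bond, and C4-N7 drops from a triple to a double bond. At the saddle point the reacting atoms form a ring of five atoms, and the acetyl carbonyl group there is s-cis to the reacting C1-N6 bond.

The product holds a new ring of five atoms: C1, N6, N9, N7 and C4, in that order. The drawn charges on N6 and N9 are gone. C1 now bears its hydrogen, the acetyl group, N6 and C4, and it is drawn with one configuration. C4 bears the sulfonyl group and a double bond to N7.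

In this class two molecules meet at the saddle point; level, geometries and harmonic frequencies: B3LYP-D3(BJ)/def2-SVP, gas phase; both barriers count from the separated molecules. The energy that vibrations keep at absolute zero, the zero-point energy, differs between starting point and saddle point: that difference is added. 5.7 kcal/mol in electronic energy, 6.8 kcal/mol with zero-point energy: a correction of +1.1 kcal/mol. 47 reactions counted for the class: a median correction of +1.4 kcal/mol, four in five between +0.9 kcal/mol and +1.8 kcal/mol. For a further reaction of the class: its electronic barrier plus 1.4 kcal/mol, margin 0.5 kcal/mol: enough in at least four of five counted reactions. This reaction's own sum, 7.1 kcal/mol, misses the computed 6.8 kcal/mol by 0.3 kcal/mol: inside the margin.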